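`COC(=O)[N:4]=[N+:8]=[N-:6].C[C:9]#[C:7]C1CCCC1`

Azide step, notes for later. N4 carries the methoxycarbonyl group, and N8 and N6 run on from it as the rest of the azide, with the formal plus on N8 and the formal minus on N6. On the alkyne, C9 bears a methyl group and C7 bears a cyclopentyl ring. As drawn: `COC(=O)[N:4]=[N+:8]=[N-:6].C[C:9]#[C:7]C1CCCC1>>COC(=O)[n:4]1[n:8][n:6][c:7](C2CCCC2)[c:9]1C`. The step drawn here, read from left to right, is a 1,3-dipolar cycloaddition of an azide to an alkyne. N4-C9 and N6-C7 are the two new bonds, and the product has a ring of three nitrogens and two carbons.

The forecaster judged that the alkyne was unactivated. The forecaster reasoned that the ester group would draw density away from the azide and lower the barrier somewhat. It expected substitution on both alkyne carbons to raise the barrier again. The forecaster reasoned that two new sigma bonds and the new ring would outweigh the loss of one alkyne pi bond and the azide's cumulated pi system. It expected an exothermic step.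

Now the height of the climb. Energies are given in electronic energy at ωB97M-V/def2-TZVP//B3LYP-D3(BJ)/def2-SVP in the gas phase and a barrier is counted from the separated molecules, unless something else is named. The calculation finds a barrier of 20.7 kcal/mol at ωB97M-V/def2-TZVP//B3LYP-D3(BJ)/def2-SVP in the gas phase, in electronic energy, above the separated molecules. The blind forecast of 22.0 kcal/mol for the barrier in electronic energy above the separated molecules at ωB97M-V/def2-TZVP//B3LYP-D3(BJ)/def2-SVP in the gas phase turned out 1.3 kcal/mol too high, which counts as a hit.

Next, the kinds of energy. Zero-point energy is the vibrational energy a molecule keeps even at absolute zero. With that term included, the saddle point comes with a barrier of 21.2 kcal/mol at ωB97M-V/def2-TZVP//B3LYP-D3(BJ)/def2-SVP in the gas phase, in electronic energy with zero-point energy, above the separated molecules. Moving on to enthalpy gives a barrier of 20.9 kcal/mol at ωB97M-V/def2-TZVP//B3LYP-D3(BJ)/def2-SVP in the gas phase, in enthalpy, above the separated molecules. Free energy comes next, with a barrier of 33.9 kcal/mol at ωB97M-V/def2-TZVP//B3LYP-D3(BJ)/def2-SVP in the gas phase, in free energy (harmonic, 1 atm), above the separated molecules. Low modes after Grimme give a barrier of 34.8 kcal/mol at ωB97M-V/def2-TZVP//B3LYP-D3(BJ)/def2-SVP in the gas phase, in free energy (low modes after Grimme, 1 atm), above the separated molecules. The same low modes at the other standard state give a barrier of 32.9 kcal/mol at ωB97M-V/def2-TZVP//B3LYP-D3(BJ)/def2-SVP in the gas phase, in free energy (low modes after Grimme, 1 M), above the separated molecules. The harmonic treatment at that standard state gives a barrier of 32.0 kcal/mol at ωB97M-V/def2-TZVP//B3LYP-D3(BJ)/def2-SVP in the gas phase, in free energy (harmonic, 1 M), above the separated molecules.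

Same geometries, other levels: the barrier in electronic energy above the separated molecules in the gas phase, always with the saddle point and the minima on both sides as optimised at B3LYP-D3(BJ)/def2-SVP, comes to 13.9 kcal/mol at B3LYP-D3(BJ)/def2-SVP, 19.0 kcal/mol at B3LYP/6-31G(d), 12.3 kcal/mol at B3LYP-D3(BJ)/6-31G(d), 22.8 kcal/mol at ωB97X-D/def2-TZVP and 20.7 kcal/mol at ωB97M-V/def2-TZVP.

Solvent models come last. At B3LYP-D3(BJ)/def2-SVP, in electronic energy, a conductor-like polarizable continuum model of acetonitrile in place of the gas phase raises the barrier, counted from the separated molecules, by 2.3 kcal/mol. At B3LYP-D3(BJ)/def2-SVP, in electronic energy, a conductor-like polarizable continuum model of toluene in place of the gas phase raises the barrier, counted from the separated molecules, by 1.3 kcal/mol.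

Now where the step leads. The path ends with a reaction energy of -61.4 kcal/mol at ωB97M-V/def2-TZVP//B3LYP-D3(BJ)/def2-SVP in the gas phase, in electronic energy, between the minima at the two ends of the path. The separated molecules give a reaction energy of -66.8 kcal/mol at ωB97M-V/def2-TZVP//B3LYP-D3(BJ)/def2-SVP in the gas phase, in electronic energy, between the separate, relaxed molecules of the two sides. The blind forecast of -52.0 kcal/mol for the reaction energy in electronic energy between the separate, relaxed molecules of the two sides at ωB97M-V/def2-TZVP//B3LYP-D3(BJ)/def2-SVP in the gas phase turned out 14.8 kcal/mol too high.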